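On seeing `CC(=O)/[CH:2]=[CH:3]/[C:4](C)(C)[S:6][C:9]#[N:7]>>CC(=O)[C@H:2]([CH:3]=[C:4](C)C)[N:7]=[C:9]=[S:6]`, the forecaster reasoned that the six atoms N7, C9, S6, C4, C3 and C2 would close into a ring and shift in one cyclic move, with no ions or radicals to separate.

As drawn, from left to right, this step is a [3,3]-sigmatropic rearrangement of an allylic cyanate or thiocyanate to an isocyanate or isothiocyanate.

What does the drawing itself fix? In the reactant, S6 sits on C4, and C4 carries two methyl groups. C9 joins S6 on one side and is tied to N7 by a triple bond on the other. The acetyl group stands on C2, and C2 is joined to C3 by a double bond. In the product, N7 is bonded to C2, C9 lies between N7 and S6, and the double bond lies between C3 and C4. So N7-C2 forms and S6-C4 breaks, while C3-C2 drops to a single bond, N7-C9 drops to a double bond, and C4-C3 and C9-S6 each rise to a double bond.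

What would decide the height of the climb? The forecaster reasoned that the barrier would depend on how well the ring delivers N7 to C2 while the long, soft S6-C4 gives way. The forecaster thought that the two methyl groups on C4 would weaken that bond at its tertiary carbon. The trisubstituted alkene should help the product side, and the forecaster expected a step easier than the bare parent shift.

How long should the two changing bonds be at the saddle point? The forecaster pictured N7-C2 as an ordinary forming bond of a cyclic shift, and it judged that the softer S6-C4 would stand longer. How far along would each one be? The forecaster concluded that breaking would be about as advanced as making, with the tertiary carbon pulling the cleavage forward and N7 still separated from C2. The transition state would then sit centrally on the path.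

Is there a saddle point joining these two ends at all? The transition state located by the calculation carries a single imaginary frequency of 193i cm-1. Which bonds carry that motion? N7-C2 makes up 72% of the stretching of the two forming and breaking bonds in the imaginary mode, and S6-C4 makes up 28% of the stretching of the two forming and breaking bonds in the imaginary mode.

Distances come next, and the new bond needs a yardstick. The optimised product has N7-C2 measuring 1.44 Å at the product end of the path. The transition state has N7-C2 measuring 2.18 Å at the transition state. The forecast of 2.15 Å for N7-C2 turned out 0.03 Å too short, which counts as a hit.

And the bond that goes? The optimised reactant has S6-C4 measuring 1.92 Å at the reactant end of the path, and the transition state has S6-C4 measuring 2.86 Å at the transition state. For this distance, the forecast of 2.50 Å for S6-C4 turned out 0.36 Å too short.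

Distances alone leave a question open, and answering it needs a scale. For that scale, charges are IAO charges and bond orders are Wiberg bond orders in the IAO basis, at B3LYP-D3(BJ)/def2-SVP. How far has each bond come? The optimised structure shows N7-C2 with a bond order of 0.27 at the transition state and S6-C4 with a bond order of 0.18. N7-C2 stands at 28% of its change in bond order, and S6-C4 stands at 79% of its change in bond order. So breaking runs further ahead of making than in the forecast, which had the two about equally advanced. On average the two forming and breaking bonds stand at 54% of their change in bond order, beside a synchronicity of 0.52 at the transition state. The blind forecast that the transition state would be central holds: this is a central transition state. Along the path the bonds change in one stage, and along the path N7-C2 lags behind S6-C4.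

What happens to the bonds in the rest of the ring? Around C9 the computed structure has C9-S6 with a bond order of 1.56 at the transition state and N7-C9 with a bond order of 2.36. Along the carbon chain it has C4-C3 with a bond order of 1.50 and C3-C2 with a bond order of 1.39.

Where does the charge go? The sulfur goes from S6 with a charge of 0.20 e at the reactant end of the path to S6 with a charge of -0.05 e at the transition state. Its carbon partner goes from C4 with a charge of 0.02 e at the reactant end of the path to C4 with a charge of 0.14 e at the transition state. At the other end of the ring, the nitrogen goes from N7 with a charge of -0.24 e at the reactant end of the path to N7 with a charge of -0.33 e at the transition state, and the receiving carbon goes from C2 with a charge of -0.20 e at the reactant end of the path to C2 with a charge of -0.05 e at the transition state.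

That leaves the energies, and these need a convention: unless something else is named, an energy here is an electronic energy at PBE0-D3(BJ)/def2-SVP on geometries from B3LYP-D3(BJ)/def2-SVP in the gas phase and a barrier is counted from the minimum at the reactant end of the path. For the whole step the calculation gives a -9.5 kcal/mol reaction energy in electronic energy between the minima at the two ends of the path at PBE0-D3(BJ)/def2-SVP//B3LYP-D3(BJ)/def2-SVP in the gas phase. How high is the climb on the way there? The answer is a barrier that comes to 18.3 kcal/mol in electronic energy above the minimum at the reactant end of the path at PBE0-D3(BJ)/def2-SVP//B3LYP-D3(BJ)/def2-SVP in the gas phase. The blind forecast of 25.0 kcal/mol for the barrier in electronic energy above the minimum at the reactant end of the path at PBE0-D3(BJ)/def2-SVP//B3LYP-D3(BJ)/def2-SVP in the gas phase turned out 6.7 kcal/mol too high. With the geometries unchanged, a better level, ωB97M-V/def2-TZVP, gives this step a barrier of 24.8 kcal/mol and a reaction energy of -1.1 kcal/mol.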